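`[H]/N=[C:6](/C)[NH2:2].C[C:3](N)=[O:9]`

C6 in `[H]/N=[C:6](/C)[NH2:2]`, acetamidine, carries a methyl group, a double bond to an imine nitrogen that bears one hydrogen, and a single bond to the amino nitrogen N2. C3 in `C[C:3](N)=[O:9]`, acetamide, carries a methyl group, an amino group and a double bond to O9. Both molecules are neutral and open-chain. Drawn whole, the step is `[H]/N=[C:6](/C)[NH2:2].C[C:3](N)=[O:9]>>[H]/N=[C:6](/C)[O:9][C:3](C)(N)[NH2:2]`. Its class: steps of two public data sets, computed anew, in which bonds between the same elements form, break and change their order in the same pattern.

Which bonds are made and which are lost? Two bonds form: C3-N2 and O9-C6. One bond breaks: C6-N2. C3-O9 drops to a single bond, and O9 stays on C3.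

What does each carbon exchange? C6 gives up N2 and takes O9. C3 keeps O9 and takes N2. The two molecules thus trade partners at these two carbons: a nitrogen passes to the amide carbon, and the amide oxygen gains a second carbon.

Which atoms make up the reacting core? At the saddle point the reacting atoms form a ring of four atoms, and its sides are C3-N2, C6-N2, O9-C6 and C3-O9.

What stays as drawn? Both methyl groups, the amino group on C3 and the imine double bond on C6 appear on both sides of the arrow. N2 keeps its two hydrogens, and every hydrogen stays on its own atom.

What is new in the product `[H]/N=[C:6](/C)[O:9][C:3](C)(N)[NH2:2]`? O9 bridges C3 and C6. C3 bears four single bonds: to its methyl group, to its amino group, to N2 and to O9. C6 bears O9 in place of N2.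

Gas phase, electronic energies, barriers from the separated molecules; the geometries come from B3LYP-D3(BJ)/def2-SVP. From M06-2X/def2-TZVP to ωB97M-V/def2-TZVP this step's barrier goes from 55.0 kcal/mol to 54.1 kcal/mol: by -0.9 kcal/mol. The 121 steps of its class computed alike show -1.0 kcal/mol in the median for that change, eight of ten between -2.4 kcal/mol and -0.1 kcal/mol: this step lies inside that span. A next step of this class computed alike: its barrier at M06-2X/def2-TZVP plus the class's median, give or take 1.4 kcal/mol, is what to expect at ωB97M-V/def2-TZVP: it held in eight of ten or more of these steps. On this step itself 55.0 kcal/mol with the median added gives 54.0 kcal/mol, 0.1 kcal/mol from the 54.1 kcal/mol at ωB97M-V/def2-TZVP: within that allowance; taken as it is, the barrier at M06-2X/def2-TZVP misses that at ωB97M-V/def2-TZVP by 0.9 kcal/mol; this step is one of the 121 steps counted.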